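`CO[B:8](OC)[CH2:5]/[CH:9]=[CH:1]\C.C[CH:4]=[O:3]`

Two methoxy groups sit on B8 in `CO[B:8](OC)[CH2:5]/[CH:9]=[CH:1]\C`, and B8 is bonded to the methylene carbon C5 of a butenyl chain; C5 is joined to C9, the double bond C1-C9 is drawn Z, and C1 bears a methyl group and a hydrogen. The partner `C[CH:4]=[O:3]` is acetaldehyde: its carbonyl carbon C4 bears a methyl group and a hydrogen, and O3 is its carbonyl oxygen. The product side is the single molecule `CO[B:8](OC)[O:3][C@@H:4](C)[C@@H:1](C)[CH:9]=[CH2:5]`. As drawn, from left to right, this step is an allylboration of an aldehyde. The reactant on the boron side is the dimethyl ester of a Z-butenylboronic acid, and the product is a mixed borate ester, in which B8 is bonded to three oxygens: those of the two methoxy groups and O3 of an alkoxy group. Two bonds are new on the product side, C1-C4 and B8-O3, and C5-B8 is gone. C1-C9 drops to a single bond, C9-C5 rises to a double bond, and O3-C4 drops to a single bond. In the product C5 is the terminal methylene of a vinyl group on C1. C1 and C4 are both drawn as stereocentres, each with four different substituents. The geometries come from B3LYP-D3(BJ)/def2-SVP and stay the same at both levels; reaction energies are differences between the separate, relaxed molecules of the two sides; the comparison is of electronic energies in the gas phase. From B3LYP-D3(BJ)/def2-SVP to B3LYP-D3(BJ)/def2-TZVP this step's reaction energy goes from -43.8 kcal/mol to -38.4 kcal/mol; that is a shift of +5.4 kcal/mol. In this class, with 98 steps counted, the median shift is +6.1 kcal/mol and eight of ten fall between +5.1 kcal/mol and +6.9 kcal/mol; this step is among those counted and lies inside that span. As to a further step of the class, the reaction energy at B3LYP-D3(BJ)/def2-TZVP is estimated as the one at B3LYP-D3(BJ)/def2-SVP plus 6.1 kcal/mol, allowing 1.0 kcal/mol, that span's farthest reach from its median; that margin is on the change of level alone. This step by the rule: -43.8 kcal/mol plus 6.1 kcal/mol comes to -37.7 kcal/mol; the value computed at B3LYP-D3(BJ)/def2-TZVP is -38.4 kcal/mol, 0.7 kcal/mol away, inside the margin.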